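In `c1(c(-c2ccc(Br)cc2)c(nn[c:3]1[O-:6])-c1ccc(Br)cc1)C#N.C[CH2:9][Br:2]>>c1(c(c(-c2ccc(Br)cc2)nn[c:3]1[O:6][CH2:9]C)-c1ccc(Br)cc1)C#N.[Br-:2]` one bond has to be made, O6-C9, and one has to be broken, C9-Br2. The change drawn is a displacement of halide from an alkyl halide by an aryloxide. In the substrate, O6 carries the negative charge and is bonded to C3 of a six-membered ring that holds two adjacent nitrogen atoms, a cyano group and two bromophenyl groups. In the bromoethane, C9 is a methylene carbon bonded to Br2 and to a methyl group. In the product, O6 is bonded to both C3 and C9, the organic molecule is neutral, and Br2 appears as bromide. Two questions are open. How high is the saddle point between these two sides? And how does that height depend on the kind of energy and on the zero of the count?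

For all that follows, the zero is the separated molecules, in gas-phase electronic energy, if nothing else is said. The neural network potential OrbMol v2 gave energies and coordinates. The calculation gives the step a 9.5 kcal/mol barrier above the separate molecules, in electronic energy. The next kind of energy on hand is free energy, with low modes treated after Grimme: the entropy of each vibration lies between that of a harmonic oscillator and that of a free rotor, the softer the vibration the closer to the rotor, while zero-point energy and enthalpy stay harmonic. In free energy (low modes after Grimme, at 298 K and 1 atm), the barrier from the separate molecules lies 13.2 kcal/mol above its value in electronic energy. The step then carries a 22.7 kcal/mol barrier above the isolated molecules, in free energy. The barrier comes from a single starting conformer.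

From where is the barrier counted? Two molecules that meet offer two zeros: the molecules apart, and the pair held together as a minimum on the reactant side. On the second zero the computation gives a 19.8 kcal/mol barrier above the complex of both partners, in electronic energy. Counting from the complex of the two partners instead of the separated molecules puts 10.3 kcal/mol on the electronic barrier. The corresponding figure for the pair is a 20.8 kcal/mol barrier above the two partners' complex, in free energy. The potential stands in for ωB97M-V with def2-TZVPD.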